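Let us look first at what sits on the reacting atoms. In the ring `[cH:2]1[cH:3][n:9][n:7][cH:10][n:5]1`, C10 is flanked by two nitrogens, N7 and N5, while C3 has N9 on one side and C2 on the other. That ring has six atoms, three of them nitrogen. The alkene `[CH2:8]=[CH:11]CC(C)C` ends in a methylene carbon, C8, and its other alkene carbon, C11, carries an isobutyl group. Reading the product, we see C3-C8 and C10-C11 form, C8-C11 drops to a single bond, and N9-N7 and C2-N5 rise to double bonds.

As drawn, from left to right, this step is a Diels-Alder reaction of an azine with an alkene.

From these structures alone, the three ring nitrogens should pull density away from the ring carbons, with the alkene expected to donate and the ring to accept. The forecaster reasoned that an alkyl chain would be a weak donor for that job. The forecaster expected the starting ring to give up its stabilization on the way to the saddle point, and that should add to the cost. For the overall step, two new sigma bonds replacing two pi bonds should release energy, but the forecaster reasoned that the bridged product and the lost ring stabilization would eat into that gain.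

So how high is the climb? As our convention on the board, unless something else is named, an energy here is an electronic energy at ωB97M-V/def2-TZVP on geometries from B3LYP-D3(BJ)/def2-SVP in the gas phase, and a barrier is counted from the separated molecules. The calculation gives this saddle point a barrier of 19.4 kcal/mol in electronic energy above the separated molecules at ωB97M-V/def2-TZVP//B3LYP-D3(BJ)/def2-SVP in the gas phase. The blind forecast of 27.0 kcal/mol for the barrier in electronic energy above the separated molecules at ωB97M-V/def2-TZVP//B3LYP-D3(BJ)/def2-SVP in the gas phase was 7.6 kcal/mol too high.

Now the overall balance. We write down a -19.6 kcal/mol reaction energy in electronic energy between the separate, relaxed molecules of the two sides at ωB97M-V/def2-TZVP//B3LYP-D3(BJ)/def2-SVP in the gas phase. The blind forecast of -14.0 kcal/mol for the reaction energy in electronic energy between the separate, relaxed molecules of the two sides at ωB97M-V/def2-TZVP//B3LYP-D3(BJ)/def2-SVP in the gas phase was 5.6 kcal/mol too high.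

Let us go back to the barrier and change the kind of energy. Zero-point energy is the vibrational energy that a molecule keeps even at absolute zero. Adding it, we reach a barrier of 21.3 kcal/mol in electronic energy with zero-point energy above the separated molecules at ωB97M-V/def2-TZVP//B3LYP-D3(BJ)/def2-SVP in the gas phase. Enthalpy comes next, with a barrier of 20.4 kcal/mol in enthalpy above the separated molecules at ωB97M-V/def2-TZVP//B3LYP-D3(BJ)/def2-SVP in the gas phase. Turning to free energy, we have a barrier of 34.7 kcal/mol in free energy (harmonic, 1 atm) above the separated molecules at ωB97M-V/def2-TZVP//B3LYP-D3(BJ)/def2-SVP in the gas phase. The low modes get their own treatment in a barrier of 35.2 kcal/mol in free energy (low modes after Grimme, 1 atm) above the separated molecules at ωB97M-V/def2-TZVP//B3LYP-D3(BJ)/def2-SVP in the gas phase. Then we change the standard state, which brings us to a barrier of 32.8 kcal/mol in free energy (harmonic, 1 M) above the separated molecules at ωB97M-V/def2-TZVP//B3LYP-D3(BJ)/def2-SVP in the gas phase. With the low modes treated as before, the entry on our board is a barrier of 33.3 kcal/mol in free energy (low modes after Grimme, 1 M) above the separated molecules at ωB97M-V/def2-TZVP//B3LYP-D3(BJ)/def2-SVP in the gas phase.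

Now the method itself, on the same geometries: the barrier in electronic energy above the separated molecules in the gas phase, always with the saddle point and the minima on both sides as optimised at B3LYP-D3(BJ)/def2-SVP, comes to 15.9 kcal/mol at B3LYP-D3(BJ)/def2-SVP, 19.4 kcal/mol at B3LYP-D3(BJ)/def2-TZVP, 16.5 kcal/mol at M06-2X/6-311+G(d,p), 18.8 kcal/mol at M06-2X/def2-TZVP and 19.4 kcal/mol at ωB97M-V/def2-TZVP. Set against the geometry's own level, going from B3LYP-D3(BJ)/def2-SVP to B3LYP-D3(BJ)/def2-TZVP//B3LYP-D3(BJ)/def2-SVP, in electronic energy in the gas phase, raises the barrier, counted from the separated molecules, by 3.5 kcal/mol. Next, going from B3LYP-D3(BJ)/def2-SVP to M06-2X/6-311+G(d,p)//B3LYP-D3(BJ)/def2-SVP, in electronic energy in the gas phase, moves the barrier, counted from the separated molecules, by 0.7 kcal/mol, which counts as about the same. Likewise, going from B3LYP-D3(BJ)/def2-SVP to M06-2X/def2-TZVP//B3LYP-D3(BJ)/def2-SVP, in electronic energy in the gas phase, raises the barrier, counted from the separated molecules, by 3.0 kcal/mol.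

Solvent comes last on our board. Going from the gas phase to a conductor-like polarizable continuum model of toluene at B3LYP-D3(BJ)/def2-SVP, in electronic energy, moves the barrier, counted from the separated molecules, by 0.1 kcal/mol, which counts as about the same. Then, going from the gas phase to the SMD (solvation model based on density) continuum model of toluene at B3LYP-D3(BJ)/def2-SVP, in electronic energy, raises the barrier, counted from the separated molecules, by 1.6 kcal/mol. For the other solvent, going from the gas phase to a conductor-like polarizable continuum model of acetonitrile at B3LYP-D3(BJ)/def2-SVP, in electronic energy, moves the barrier, counted from the separated molecules, by 0.3 kcal/mol, which counts as about the same. Likewise, going from the gas phase to the SMD (solvation model based on density) continuum model of acetonitrile at B3LYP-D3(BJ)/def2-SVP, in electronic energy, moves the barrier, counted from the separated molecules, by 0.6 kcal/mol, which counts as about the same.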